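Question: when `C=[N+]=[N-]` adds across the double bond of `C/C=C/Sc1ccccc1`, which two orientations are open to it, and how high is the barrier on each?

The alkene is labelled `C/[CH:8]=[CH:9]/Sc1ccccc1`. Its double bond joins C8 and C9. C8 carries a methyl group and one hydrogen, while C9 carries one hydrogen and the phenylthio group, with sulfur bonded directly to C9. The other partner is labelled `[CH2:4]=[N+:5]=[N-:1]`, a chain of three atoms. C4 is its carbon end and carries two hydrogens, N1 is its nitrogen end and carries none, and N5 stands in the middle.

Each end of the chain must bond to one carbon of the double bond, so two bonds form and a ring of five atoms closes in the product. The fork lies in which end goes to which carbon. On the phenylthio-bearing carbon at carbon path, C4-C9 forms and N1-C8 forms, and the product is `C[C@H:8]1[N:1]=[N:5][CH2:4][C@@H:9]1Sc1ccccc1`. On the phenylthio-bearing carbon at nitrogen path, C4-C8 forms and N1-C9 forms, and the product is `C[C@H:8]1[CH2:4][N:5]=[N:1][C@@H:9]1Sc1ccccc1`. On both paths C4-N5 drops to a single bond and C8-C9 drops to a single bond. In the drawn products the sulfur-bearing ring carbon is bonded to C4 in one case and to N1 in the other.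

From the structures the forecaster reasoned that C4 would be the nucleophilic end of the chain and N1 the comparatively electrophilic end. It reasoned that the regiochemistry would turn on which alkene carbon was the better acceptor from C4. The forecaster mistakenly thought that sulfur on C9 would put the larger lobe of the empty orbital of the alkene on C8, whereas sulfur, as a π donor, makes C8 the nucleophilic carbon, with the larger lobe of the filled orbital. Although a nucleophile attacking C8 pushes electron density onto C9, the forecaster argued, also mistakenly, that a bond from C4 to C8 would leave electron deficiency at C9, where the sulfur lone pair could delocalize it. The methyl group on C8 was thought to be too weak a donor to oppose this. The forecaster reasoned that the nitrogen end would approach the sulfur-bearing carbon more easily than the methylene end. The forecaster expected that the phenylthio-bearing carbon at nitrogen path would have the lower barrier, and that a definite gap would separate the two barriers.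

Unless something else is named, an energy here is an electronic energy at ωB97M-V/def2-TZVP on geometries from B3LYP-D3(BJ)/def2-SVP in the gas phase, and a barrier is counted from the separated molecules. The blind forecast that the phenylthio-bearing carbon at nitrogen path would have the lower barrier does not hold: the barrier in electronic energy above the separated molecules at ωB97M-V/def2-TZVP//B3LYP-D3(BJ)/def2-SVP in the gas phase on the phenylthio-bearing carbon at nitrogen path, 18.6 kcal/mol, is higher than that on the phenylthio-bearing carbon at carbon path, 16.7 kcal/mol. On the size of the separation, the blind forecast of 3.0 kcal/mol for the gap by which the phenylthio-bearing carbon at nitrogen path would lie below the other, both barriers taken in electronic energy above the separated molecules at ωB97M-V/def2-TZVP//B3LYP-D3(BJ)/def2-SVP in the gas phase, came out 4.9 kcal/mol too large. The phenylthio-bearing carbon at carbon path is favoured over the phenylthio-bearing carbon at nitrogen path, of the paths computed: the barrier in electronic energy above the separated molecules at ωB97M-V/def2-TZVP//B3LYP-D3(BJ)/def2-SVP in the gas phase of the phenylthio-bearing carbon at carbon path lies 1.9 kcal/mol below that of the phenylthio-bearing carbon at nitrogen path.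

How far have the forming bonds come at each transition state? The bond orders are of Wiberg's kind, in the IAO basis, at B3LYP-D3(BJ)/def2-SVP. For the two bonds of the phenylthio-bearing carbon at carbon path, C4-C9 has covered 36% of the way to its product bond order at the transition state of the phenylthio-bearing carbon at carbon path, and N1-C8 has covered 32% of the way to its product bond order. C4-C9 and N1-C8 are about equally far along at the transition state of the phenylthio-bearing carbon at carbon path, and that saddle point has a synchronicity of 0.95 at the transition state of the phenylthio-bearing carbon at carbon path. Turning to C4-C8 and N1-C9, C4-C8 has covered 39% of the way to its product bond order at the transition state of the phenylthio-bearing carbon at nitrogen path, and N1-C9 has covered 27% of the way to its product bond order. That saddle point has a synchronicity of 0.82 at the transition state of the phenylthio-bearing carbon at nitrogen path.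

Set side by side, the mean share of their change in bond order that the two forming bonds have made at the transition state of the phenylthio-bearing carbon at nitrogen path, 33%, and that at the transition state of the phenylthio-bearing carbon at carbon path, 34%, are about the same. For the balance between the forming bonds, the synchronicity at the transition state of the phenylthio-bearing carbon at nitrogen path, 0.82, is smaller than that at the transition state of the phenylthio-bearing carbon at carbon path, 0.95. The transition state is early in both paths.

Now the products. The reaction energy in electronic energy between the separate, relaxed molecules of the two sides at ωB97M-V/def2-TZVP//B3LYP-D3(BJ)/def2-SVP in the gas phase on the phenylthio-bearing carbon at carbon path, -37.9 kcal/mol, is higher than that on the phenylthio-bearing carbon at nitrogen path, -39.2 kcal/mol.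

The same two saddle points also carry a barrier of 13.3 kcal/mol in electronic energy above the separated molecules at B3LYP-D3(BJ)/def2-SVP in the gas phase on the phenylthio-bearing carbon at carbon path and a barrier of 14.3 kcal/mol in electronic energy above the separated molecules at B3LYP-D3(BJ)/def2-SVP in the gas phase on the phenylthio-bearing carbon at nitrogen path.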